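The ring of atoms in which the bonds change draws on two molecules, `COCN=[N+]=[N-]` and `C#CCC(=O)OC`, and the step as drawn, with labels on the reacting atoms, is `COC[N:5]=[N+:1]=[N-:9].COC(=O)C[C:3]#[CH:7]>>COC[n:5]1[n:1][n:9][c:3](CC(=O)OC)[cH:7]1`. As drawn, from left to right, this step is a 1,3-dipolar cycloaddition of an azide to an alkyne. The azide is methoxymethyl azide, a chain of three nitrogens: N5 carries the methoxymethyl group, N1 in the middle carries a formal positive charge, and N9 at the end carries a formal negative charge. The alkyne is a methyl ester: C7 is its terminal carbon and bears hydrogen, and C3 bears a methylene group that leads on to the ester group. The product, `COC[n:5]1[cH:7][c:3](CC(=O)OC)[n:9][n:1]1`, is one molecule, a triazole with five ring atoms: three nitrogens from the azide and two carbons from the alkyne. Two bonds form, N5-C7 and N9-C3, and each joins an end of the azide chain to an end of the alkyne. No bond is drawn as breaking. N5-N1 and N1-N9, both drawn double in the azide, are ring bonds of the triazole, and C7-C3, drawn triple in the alkyne, is a ring bond too. The formal charges on N1 and N9 are absent from the product as drawn. The new bonds place the methoxymethyl group on the ring nitrogen N5 and the methylene group on the ring carbon C3, with C7 between them. The two reaction energies told here are taken between the separate, relaxed molecules of the two sides, as the product side's energy less the reactant side's; the level is B3LYP-D3(BJ)/def2-SVP in the gas phase, for geometries and harmonic frequencies too; in this class two molecules become one. This step has an electronic reaction energy of -77.7 kcal/mol; with zero-point energy it stands at -72.7 kcal/mol: a correction of +5.0 kcal/mol. The correction is a change in zero-point energy, the energy that every vibration keeps even at absolute zero: one molecule made from two has more vibrations than the two had together. Over 22,029 computed steps of every class in which two molecules become one (up to 28 non-hydrogen atoms), around a median of +4.5 kcal/mol, four in five of the corrections lie from +3.4 kcal/mol to +5.6 kcal/mol; for a step whose class is not counted, that gives: electronic reaction energy plus 4.5 kcal/mol, margin 1.1 kcal/mol. That count is mostly of cycloadditions, though, and a whole class of any kind can lie outside its margin. Set apart as this class, 427 counted steps show a median correction of +4.9 kcal/mol, with +4.3 kcal/mol to +5.3 kcal/mol for four in five; this step's own correction lies inside that range. With the class known, add 4.9 kcal/mol to a further step's electronic reaction energy to get the one with zero-point energy, with a margin of 0.6 kcal/mol (how far that range reaches from its median); a margin here is on the correction alone, not on the reaction energy's own accuracy. For this step the coarser estimate is -73.2 kcal/mol, the computed value -72.7 kcal/mol: 0.5 kcal/mol away, inside the coarser rule's margin of 1.1 kcal/mol. With the class's median instead, -77.7 kcal/mol plus 4.9 kcal/mol makes -72.8 kcal/mol, 0.1 kcal/mol away from the computed -72.7 kcal/mol, inside the class's margin of 0.6 kcal/mol; here the class's rule comes nearer.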